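`CC[B:4](CC)[CH2:3]/[CH:1]=[CH:6]/CC#N`

You have B4-C6 to make and B4-C3 to break in this step: `CC[B:4](CC)[CH2:3]/[CH:1]=[CH:6]/CC#N>>CC[B:4](CC)[C@H:6](CC#N)[CH:1]=[CH2:3]`. Read it with me. In the reactant, B4 carries two ethyl groups and is bonded to the methylene carbon C3, and C1 is double-bonded to C6, which bears the cyanomethyl arm. In the product, B4 is bonded to C6. What happens to the chain between them? C3-C1 rises to a double bond and C1-C6 drops to a single bond. The ethyl groups and the cyano group stay where they are. The step drawn here, read from left to right, is a 1,3-borotropic shift of an allylboron compound.

The saddle point and the minima on both sides were optimised at B3LYP-D3(BJ)/def2-SVP, in the gas phase. Each other level you meet today is a single point on those structures. So what is open? How high is the barrier at each level? Which way does each shift go, and by how much? Before any energy, one convention: barriers are counted from the reactant at its lowest located minimum; unless something else is named they are given in electronic energy, in the gas phase, at B3LYP-D3(BJ)/def2-SVP.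

Take the basis set on its own. What does B3LYP-D3(BJ)/6-31G(d) do to the barrier? In electronic energy in the gas phase, the change from B3LYP-D3(BJ)/def2-SVP to B3LYP-D3(BJ)/6-31G(d)//B3LYP-D3(BJ)/def2-SVP moves the barrier, counted from the reactant at its lowest located minimum, by 0.4 kcal/mol, which counts as about the same. Now change the functional and keep the basis set of the starting level. In electronic energy in the gas phase, the change from B3LYP-D3(BJ)/def2-SVP to PBE0-D3(BJ)/def2-SVP//B3LYP-D3(BJ)/def2-SVP lowers the barrier, counted from the reactant at its lowest located minimum, by 5.3 kcal/mol. What happens when you stay with that functional and take the other basis set, PBE0-D3(BJ)/def2-TZVP? In electronic energy in the gas phase, the change from B3LYP-D3(BJ)/def2-SVP to PBE0-D3(BJ)/def2-TZVP//B3LYP-D3(BJ)/def2-SVP lowers the barrier, counted from the reactant at its lowest located minimum, by 4.1 kcal/mol. One level remains, and it brings a third functional, ωB97X-D/def2-TZVP. In electronic energy in the gas phase, the change from B3LYP-D3(BJ)/def2-SVP to ωB97X-D/def2-TZVP//B3LYP-D3(BJ)/def2-SVP lowers the barrier, counted from the reactant at its lowest located minimum, by 1.5 kcal/mol.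

You have the shifts, so what are the barriers themselves? Take them in the same order, beginning at the level of the optimisation. The barrier in electronic energy above the reactant at its lowest located minimum in the gas phase, always with the saddle point and the minima on both sides as optimised at B3LYP-D3(BJ)/def2-SVP, comes to 14.7 kcal/mol at B3LYP-D3(BJ)/def2-SVP, 14.3 kcal/mol at B3LYP-D3(BJ)/6-31G(d), 9.4 kcal/mol at PBE0-D3(BJ)/def2-SVP, 10.6 kcal/mol at PBE0-D3(BJ)/def2-TZVP and 13.2 kcal/mol at ωB97X-D/def2-TZVP.

Now the reaction energies, between the two ends of the step, with B4 on C3 at one end and B4 on C6 at the other. Keep the same order of levels. You start from a 1.6 kcal/mol reaction energy at B3LYP-D3(BJ)/def2-SVP in the gas phase, in electronic energy, between the reactant and the product, each at its lowest located minimum. Next comes a 1.2 kcal/mol reaction energy at B3LYP-D3(BJ)/6-31G(d)//B3LYP-D3(BJ)/def2-SVP in the gas phase, in electronic energy, between the reactant and the product, each at its lowest located minimum. For the second functional, the calculation has a 2.2 kcal/mol reaction energy at PBE0-D3(BJ)/def2-SVP//B3LYP-D3(BJ)/def2-SVP in the gas phase, in electronic energy, between the reactant and the product, each at its lowest located minimum and a 2.1 kcal/mol reaction energy at PBE0-D3(BJ)/def2-TZVP//B3LYP-D3(BJ)/def2-SVP in the gas phase, in electronic energy, between the reactant and the product, each at its lowest located minimum. The third functional brings a 1.5 kcal/mol reaction energy at ωB97X-D/def2-TZVP//B3LYP-D3(BJ)/def2-SVP in the gas phase, in electronic energy, between the reactant and the product, each at its lowest located minimum.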